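`[H]/N=C(/N)[N+:4](C)([O-:2])[CH3:1]`

C1-O2 and C1-N4 are the two bonds to be made and broken in the reaction `[H]/N=C(/N)[N+:4](C)([O-:2])[CH3:1]>>[H]/N=C(/N)[N:4](C)[O:2][CH3:1]`. A carbon-oxygen bond forms and a carbon-nitrogen bond breaks: this step and the other members of its class, steps that start from one molecule, taken from a public data set and computed anew, share this pattern of bonds. Membership goes by the changing bonds and by which of them share an atom, not by what else the molecule bears; the largest member has 10 non-hydrogen atoms.

The reactant is a neutral molecule that carries two formal charges. N4 bears the positive charge and four substituents: the methyl carbon C1, a second methyl group, the oxygen O2 and the central carbon of an amidine unit. That central carbon also bears an imino group and an amino group. O2 bears the negative charge and is bonded to N4 alone, as a terminal oxygen. C1 carries three hydrogens, and C1-N4 is its one bond to a non-hydrogen atom. C1 and O2 are both attached to N4, which places them one atom apart in the drawing. In the step, the methyl carbon C1 changes its partner from N4 to O2: C1-N4 breaks and C1-O2 forms in the same step. The product has C1-O2 as its new bond: O2 now bears C1 and N4, N4 bears three substituents, and neither atom carries a formal charge.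

Both barriers count from the minimum at the reactant end of the path, at B3LYP-D3(BJ)/def2-SVP in the gas phase, with geometries and harmonic frequencies of that level; in this class one molecule passes through the saddle point. Zero-point energy is what a molecule's vibrations keep at absolute zero; a barrier takes in its change from starting point to saddle point. -1.6 kcal/mol: that is the correction of this step, whose barrier is 57.0 kcal/mol in electronic energy and 55.4 kcal/mol with zero-point energy. The class is counted over 137 steps: their median correction is -2.1 kcal/mol, and four in five of them fall between -2.7 kcal/mol and -0.9 kcal/mol; the step told here lies inside that range. On a further step of the class take 2.1 kcal/mol off the electronic barrier and keep a margin of 1.2 kcal/mol: that held in at least four of five counted steps. Tried on this step: 57.0 kcal/mol with 2.1 kcal/mol taken off comes to 54.9 kcal/mol; the calculation gives 55.4 kcal/mol: 0.5 kcal/mol off, inside the margin.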